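`c1ccc(O[C@H:6]([CH2:3][CH:7]=[CH2:8])[CH:5]=[CH2:4])cc1>>c1ccc(O/[CH:6]=[CH:5]/[CH2:4][CH2:8][CH:7]=[CH2:3])cc1`

`Clc1ccc([C@H:6]([CH2:3][CH:7]=[CH2:8])[CH:5]=[CH2:4])cc1>>Clc1ccc(/[CH:6]=[CH:5]/[CH2:4][CH2:8][CH:7]=[CH2:3])cc1`

The two reactions shown share their class: either one, taken from left to right as drawn, is a Cope rearrangement.

The single change between the two structures is the group on C6: a phenoxy group in the phenoxy member, a 4-chlorophenyl group in the 4-chlorophenyl member. The left-hand side of each reaction is an open chain of six carbon atoms in the sequence C8, C7, C3, C6, C5, C4, with C6 as a stereocentre. The right-hand side is an open chain in the sequence C3, C7, C8, C4, C5, C6. Both reactions share the same bond changes. C8-C4 forms and C3-C6 breaks. C7-C3 rises to a double bond, as does C6-C5. C8-C7 drops to a single bond, as does C5-C4. The stereocentre at C6 is gone on the right-hand side, where the group and C4 stand trans across C6-C5. On both sides of each reaction, the group sits on C6, an atom whose bonds change. In the phenoxy member, an oxygen atom links C6 to the benzene ring. In the 4-chlorophenyl member, a ring carbon is bonded directly to C6, and the chlorine sits para to that ring carbon, away from the atoms whose bonds change.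

Gas phase and electronic energy are common to the four reaction energies; the same structures, those optimised at B3LYP-D3(BJ)/def2-SVP, are used at both levels; for both members the reaction energy is taken between the reactant and the product, each at its lowest located minimum, right-hand side less left-hand side; which member has the lower, that is the more negative, reaction energy is said only for differences above 1.0 kcal/mol.

The reaction energies at B3LYP-D3(BJ)/def2-SVP are -2.4 kcal/mol (the phenoxy member) and -5.8 kcal/mol (the 4-chlorophenyl member); the two differ by 3.4 kcal/mol, with the 4-chlorophenyl member the lower.

The phenoxy member has a reaction energy of -1.2 kcal/mol at ωB97M-V/def2-TZVP, the 4-chlorophenyl member one of -3.3 kcal/mol; the two differ by 2.1 kcal/mol, with the 4-chlorophenyl member the lower.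

Run the 4-chlorophenyl member's reaction forwards and the phenoxy member's backwards, on paper: the energy of that exchange is the 4-chlorophenyl member's reaction energy less the phenoxy member's.

Putting ωB97M-V/def2-TZVP in place of B3LYP-D3(BJ)/def2-SVP shifts the phenoxy member's reaction energy by +1.2 kcal/mol and the 4-chlorophenyl member's by +2.5 kcal/mol; the difference reads -3.4 kcal/mol at B3LYP-D3(BJ)/def2-SVP and -2.1 kcal/mol at ωB97M-V/def2-TZVP and so changes by 1.3 kcal/mol.

For this class the count runs over 249 pairs, which draw on 192 reactions: the median shift of a reaction energy is 1.7 kcal/mol in size, the median change of a difference 0.7 kcal/mol; eight in ten differences change by 1.3 kcal/mol or less; of 184 pairs with a lower member at B3LYP-D3(BJ)/def2-SVP, that member is still the lower at ωB97M-V/def2-TZVP in 155, the other one in none, and the call is too close in 29; this pair is part of that count.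

In the case of one more pair from this class, the difference at B3LYP-D3(BJ)/def2-SVP serves as the estimate at ωB97M-V/def2-TZVP, to within 1.3 kcal/mol eight times out of ten; in 155 of the 184 ranked pairs the lower member stays the same; single reaction energies are shifted at least twice as much, 1.7 kcal/mol against 0.7 kcal/mol in the median; agreement between the two settings is counted; the accuracy of either level is a separate matter.

This pair's own difference changes by 1.3 kcal/mol between the two settings, within the rule's 1.3 kcal/mol; the 4-chlorophenyl member stays the lower member, at B3LYP-D3(BJ)/def2-SVP and at ωB97M-V/def2-TZVP.

How often such an estimate holds was counted on some computed cases of the class; for further cases it may hold less often.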